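Two bonds have to break in `O=[c:3]1[o:8][c:5](C(F)F)[n:7][s:6]1>>O=[C:3]=[O:8].FC(F)[C:5]#[N+:7][S-:6]`: C5-O8 and S6-C3, and no bond forms between atoms that were apart. The reactant is a neutral five-membered ring with one oxygen, one sulfur, one nitrogen and two carbons in it. C3 lies between O8 and S6 and carries an exocyclic carbonyl oxygen. C5 lies between O8 and N7 and carries a difluoromethyl group, and N7 is joined to S6, which closes the ring. The two cuts separate C3, O8 and the carbonyl oxygen from C5, N7 and S6, and two molecules leave. In carbon dioxide, C3-O8 rises to a double bond, and C3 now bears two double-bonded oxygens. The second product is an open chain in which C5 and N7 are joined by a triple bond and S6 is the terminal atom on N7, with a formal positive charge on N7 and a formal negative charge on S6.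

30 reactions that we have computed ourselves make up a card (the numbers of one class's reactions, counted together) of this reaction's class: each is, as drawn, a loss of carbon dioxide from a 1,3,4-oxathiazol-2-one to a nitrile sulfide; they all start from a 1,3,4-oxathiazol-2-one with an aryl, hetaryl, alkyl or substituted alkyl group at position 5. Electronic energies throughout, at ωB97M-V/def2-TZVP//B3LYP-D3(BJ)/def2-SVP in the gas phase; barriers are measured from the minimum at the reactant end of the path. On the card the middle eight tenths of the barriers run from 38.6 kcal/mol to 43.3 kcal/mol, around a median of 42.1 kcal/mol. For a member left out, the estimate by the others' median lies 1.7 kcal/mol from its calculated barrier on the mean; it comes within two kcal/mol for 70% of the members. For this reaction the estimate, the median of the other members, is 42.0 kcal/mol. 46.5 kcal/mol is the barrier from this reaction's own calculation. Held against the range that eight in ten of the card's barriers fill, this barrier lies over its upper end. The estimate is 4.5 kcal/mol too low; this miss is larger than the card's mean error, 1.7 kcal/mol. At the saddle point, C5-O8 spans 2.01 Å to 2.05 Å over the card's middle eight tenths, is estimated at 2.04 Å and calculated at 1.98 Å; S6-C3 spans 2.18 Å to 2.25 Å over the card's middle eight tenths, is estimated at 2.21 Å and calculated at 2.30 Å.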